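The first partner, `C[N:7]=[O:2]`, is small: N7 carries one methyl group and a double bond to O2. The second, `C[O:3][N:6](C)[NH2:9]`, has N6 at its centre. N6 holds a methyl group, the methoxy oxygen O3 and the amino nitrogen N9, and H9 is one of the hydrogens on N9.

The products are `C[N:7]([OH:2])[O:3]C` and `[H]/[N:9]=[N:6]/C`. Comparing the two sides gives the list of changes. The methoxy group moves across: N6-O3 breaks and O3-N7 forms. The hydrogen moves as well: N9-H9 breaks and H9-O2 forms. N7-O2 drops to a single bond, and N6-N9 rises to a double bond. The reacting atoms O2, N7, O3, N6, N9 and H9 form a ring of six atoms at the transition state.

Three things are open. Do the methoxy shift and the hydrogen shift run side by side, or does one of the four bonds go ahead of the others? Where on the path does the energy reach its top? And how high is that top?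

Two conventions are needed for what comes next. For the energies, the level is B3LYP-D3(BJ)/def2-SVP in the gas phase and the energies are given in electronic energy, unless something else is named; a barrier is counted from the complex of the two partners. For the bonds, the bond orders are of Wiberg's kind, in the IAO basis.

The sequence is the question to settle at the start. The calculation finds that along the path O3-N7 lags behind N6-O3. For the hydrogen, along the path N9-H9 and H9-O2 change together.

Where does the top of the path lie? In the computed profile the transition state comes at 67% of the stretch of the path in which the bonds change. The things to look at there are the place of O3 between its two nitrogens and the place of H9 between N9 and O2: at 67% of the stretch of the path in which the bonds change the electronic energy at B3LYP-D3(BJ)/def2-SVP in the gas phase is 23.0 kcal/mol above the complex of the two partners, with O3-N7 at 1.97 Å (bond order 0.44), H9-O2 at 1.44 Å (0.25), N9-H9 at 1.14 Å (0.64), N6-O3 at 2.35 Å (0.18).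

How high is the climb? The path's own level gives a barrier in electronic energy above the complex of the two partners at B3LYP-D3(BJ)/def2-SVP in the gas phase that comes to 23.0 kcal/mol. A single-point energy on the same geometry yields a barrier in electronic energy above the complex of the two partners at ωB97M-V/def2-TZVP//B3LYP-D3(BJ)/def2-SVP in the gas phase that comes to 34.3 kcal/mol.

What remains is the product end of the stretch. There the points of interest are the distance of O3 from the nitrogen it has left, the contact that H9 keeps with N9, and the energy relative to the starting complex: at 99% of the stretch of the path in which the bonds change the electronic energy at B3LYP-D3(BJ)/def2-SVP in the gas phase is 3.4 kcal/mol above the complex of the two partners, with O3-N7 at 1.61 Å (bond order 0.82), H9-O2 at 1.00 Å (0.71), N9-H9 at 1.70 Å (0.16), N6-O3 at 2.54 Å (0.02).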